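On seeing `Cl[C:2]([CH:10]=[C:6]=[O:1])=[O:8].COC(OC)[C:5](C)=[O:7]>>COC(OC)[C@@:5]1(C)[O:8][C:2](Cl)=[CH:10][C:6](=[O:1])[O:7]1`, the forecaster thought of the ketene carbon C6 as the point of attack.

As drawn, from left to right, this step is a [4+2] cycloaddition of an alpha-oxoketene with a carbonyl compound to a 1,3-dioxin-4-one.

Partner A is `[O:1]=[C:6]=[CH:10][C:2](=[O:8])Cl`, which bears O1, C2, C6, O8 and C10, and partner B is `COC(OC)[C:5](C)=[O:7]`, which bears C5 and O7. The product carries a six-membered ring. Two bonds form, C6-O7 and O8-C5. As drawn, O8-C2, C10-C6 and C5-O7 each drop to a single bond, while C2-C10 rises to a double bond. Partner A has a chlorine on C2, and C5 in partner B carries a methyl group and a dimethoxymethyl group.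

What should the transition state look like? The forecaster reasoned that O7 would be the nucleophilic end of partner B. It thought that the chlorine on C2 would make partner A a better electron acceptor. The forecaster concluded that O7 should reach toward C6 at the outset, and that C6-O7 should be short at the transition state. It expected O8-C5 to remain long, because C5 should stay a poor electrophile until O7 had begun to donate. Averaged over both bonds, the transition state should sit neither early nor late but in the middle.

How high should the barrier be? The forecaster reasoned that a step joining two molecules should pay an entropic price on top of its electronic barrier. It thought that the methyl and dimethoxymethyl groups on C5 would slow the reaction. It argued that the oxygen atoms of the dimethoxymethyl group should weaken O7 as a donor.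

Now to the optimised structures, and to the bond between the ketene carbon and the ketone oxygen. Along the path, the calculation gives C6-O7 at 1.38 Å at the product end of the path and C6-O7 at 1.68 Å at the transition state. The forecast of 1.65 Å for C6-O7 is 0.03 Å shorter than the calculated value and counts as a hit.

The other new bond comes next. The same path has O8-C5 at 1.45 Å at the product end of the path and O8-C5 at 2.19 Å at the transition state. The forecast of 2.35 Å for O8-C5 is 0.16 Å longer than the calculated value.

How far has each bond come at the saddle point? The charges are IAO charges and the bond orders are of Wiberg's kind, in the IAO basis, at B3LYP-D3(BJ)/def2-SVP. The bond order of C6-O7 at the transition state, 0.52, is larger than that of O8-C5, 0.17. Within partner A, the computed structure has an O8-C2 bond order of 1.61 at the transition state, a C2-C10 bond order of 1.30 and a C10-C6 bond order of 1.33. Partner B shows a C5-O7 bond order of 1.53. Measured against the whole path, C6-O7 stands at 53% of its change in bond order, and O8-C5 stands at 19% of its change in bond order. The two forming bonds have made 36% of their change in bond order on average, with a synchronicity of 0.53 at the transition state. The blind forecast that the transition state would be central does not hold: this is an early transition state.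

What does it cost each partner to reach this geometry, and what is paid back? Energies enter here. Unless something else is named, an energy here is a free energy (harmonic, 1 atm) at ωB97M-V/def2-TZVP on geometries from B3LYP-D3(BJ)/def2-SVP in the gas phase, and a barrier is counted from the separated molecules. The electronic distortion energy of partner A at B3LYP-D3(BJ)/def2-SVP in the gas phase, 24.4 kcal/mol, is larger than that of partner B, 5.3 kcal/mol. Against that cost stands an electronic interaction energy of -30.0 kcal/mol between the two distorted partners at the transition state at B3LYP-D3(BJ)/def2-SVP in the gas phase.

Which pair of frontier orbitals lies closer? Partner B brings the HOMO of partner B at -6.7 eV at B3LYP-D3(BJ)/def2-SVP, and partner A brings the LUMO of partner A at -2.4 eV at B3LYP-D3(BJ)/def2-SVP. The gap from the HOMO of partner B to the LUMO of partner A at B3LYP-D3(BJ)/def2-SVP, 4.3 eV, is smaller than the gap from the HOMO of partner A to the LUMO of partner B at B3LYP-D3(BJ)/def2-SVP, 7.1 eV.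

What separates the two sides of the reaction? Between them the calculation places a reaction energy of -1.6 kcal/mol in free energy (harmonic, 1 atm) between the separate, relaxed molecules of the two sides at ωB97M-V/def2-TZVP//B3LYP-D3(BJ)/def2-SVP in the gas phase.

That leaves the climb itself, the question of how high the saddle point stands. With the saddle point and the minima on both sides kept as optimised at B3LYP-D3(BJ)/def2-SVP, the barrier in free energy (harmonic, 1 atm) above the separated molecules in the gas phase comes to 15.1 kcal/mol at B3LYP-D3(BJ)/def2-SVP, 20.7 kcal/mol at B3LYP-D3(BJ)/def2-TZVP, 13.0 kcal/mol at PBE0-D3(BJ)/def2-SVP, 22.6 kcal/mol at ωB97X-D/def2-TZVP and 20.0 kcal/mol at ωB97M-V/def2-TZVP. The blind forecast of 30.0 kcal/mol for the barrier in free energy (harmonic, 1 atm) above the separated molecules at ωB97M-V/def2-TZVP//B3LYP-D3(BJ)/def2-SVP in the gas phase lies 10.0 kcal/mol over the calculated value.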